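I start with the structures, and I write the step down whole: `[CH2:6]=[NH+:7][CH2-:1].Cc1ccc(C[C:4]#[CH:8])cc1>>Cc1ccc(C[C:4]2=[CH:8][CH2:6][NH:7][CH2:1]2)cc1`. In the first partner, C6 is a methylene end, double-bonded to N7. N7 carries one hydrogen and the formal plus charge. C1 is the other methylene end, on the far side of N7, and it carries the formal minus charge. In the second partner, C8 is the alkyne end with its hydrogen. C4 is the inner alkyne carbon, and it bears a methylene that leads to a benzene ring with a methyl group in the para position.

Now the bonds. Two bonds form: C6-C8 and C1-C4. C6-N7 drops to a single bond. C4-C8 is drawn triple on the left and double on the right. C4, C8, C6, N7 and C1 end up as a ring of five atoms in `Cc1ccc(CC2=CCNC2)cc1`.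

As drawn, from left to right, this step is a 1,3-dipolar cycloaddition of an azomethine ylide to an alkyne.

The saddle point and the minima on both sides were optimised at B3LYP-D3(BJ)/def2-SVP. Every other level is a single point on those geometries. The setting, unless another is named: electronic energy, B3LYP-D3(BJ)/def2-SVP, the gas phase, with a barrier measured from the complex of the two partners. Two questions are open. How high is this saddle point at each level? And how far do the numbers differ from level to level?

I begin at the geometry's own level. The calculation finds a barrier that comes to 7.4 kcal/mol in electronic energy above the complex of the two partners at B3LYP-D3(BJ)/def2-SVP in the gas phase. Two levels come next, the ones closest in name to that one. The first of them gives a barrier that comes to 7.4 kcal/mol in electronic energy above the complex of the two partners at B3LYP/6-31G(d)//B3LYP-D3(BJ)/def2-SVP in the gas phase. The second gives a barrier that comes to 6.7 kcal/mol in electronic energy above the complex of the two partners at B3LYP-D3(BJ)/6-31G(d)//B3LYP-D3(BJ)/def2-SVP in the gas phase. Then I keep the basis set of the geometry's own level and change the method. Here the calculation puts in a barrier that comes to 6.0 kcal/mol in electronic energy above the complex of the two partners at PBE0-D3(BJ)/def2-SVP//B3LYP-D3(BJ)/def2-SVP in the gas phase. Its neighbour on the same basis set gives a barrier that comes to 8.5 kcal/mol in electronic energy above the complex of the two partners at ωB97X-D/def2-SVP//B3LYP-D3(BJ)/def2-SVP in the gas phase. One level remains, and it differs in both method and basis set. I read off a barrier that comes to 8.1 kcal/mol in electronic energy above the complex of the two partners at M06-2X/6-311+G(d,p)//B3LYP-D3(BJ)/def2-SVP in the gas phase.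

Now the other end of the path, in the same order of levels. I start from a reaction energy that comes to -75.3 kcal/mol in electronic energy between the minima at the two ends of the path at B3LYP-D3(BJ)/def2-SVP in the gas phase. Next stands a reaction energy that comes to -80.3 kcal/mol in electronic energy between the minima at the two ends of the path at B3LYP/6-31G(d)//B3LYP-D3(BJ)/def2-SVP in the gas phase. I pair that with a reaction energy that comes to -80.2 kcal/mol in electronic energy between the minima at the two ends of the path at B3LYP-D3(BJ)/6-31G(d)//B3LYP-D3(BJ)/def2-SVP in the gas phase. The two levels on the shared basis set give a reaction energy that comes to -85.7 kcal/mol in electronic energy between the minima at the two ends of the path at PBE0-D3(BJ)/def2-SVP//B3LYP-D3(BJ)/def2-SVP in the gas phase, and then a reaction energy that comes to -84.2 kcal/mol in electronic energy between the minima at the two ends of the path at ωB97X-D/def2-SVP//B3LYP-D3(BJ)/def2-SVP in the gas phase. The last level gives a reaction energy that comes to -77.1 kcal/mol in electronic energy between the minima at the two ends of the path at M06-2X/6-311+G(d,p)//B3LYP-D3(BJ)/def2-SVP in the gas phase.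

That leaves the shifts in the barrier, and I commit to the same order again. I take the two close names. For the first, in electronic energy in the gas phase, the change from B3LYP-D3(BJ)/def2-SVP to B3LYP/6-31G(d)//B3LYP-D3(BJ)/def2-SVP moves the barrier, counted from the complex of the two partners, by 0.0 kcal/mol: the two values count as about the same. For the second, in electronic energy in the gas phase, the change from B3LYP-D3(BJ)/def2-SVP to B3LYP-D3(BJ)/6-31G(d)//B3LYP-D3(BJ)/def2-SVP moves the barrier, counted from the complex of the two partners, by 0.7 kcal/mol: the two values count as about the same. Then the two levels on the shared basis set. With the first of these, in electronic energy in the gas phase, the change from B3LYP-D3(BJ)/def2-SVP to PBE0-D3(BJ)/def2-SVP//B3LYP-D3(BJ)/def2-SVP lowers the barrier, counted from the complex of the two partners, by 1.4 kcal/mol. With the second, in electronic energy in the gas phase, the change from B3LYP-D3(BJ)/def2-SVP to ωB97X-D/def2-SVP//B3LYP-D3(BJ)/def2-SVP raises the barrier, counted from the complex of the two partners, by 1.1 kcal/mol. I finish with the remaining level: in electronic energy in the gas phase, the change from B3LYP-D3(BJ)/def2-SVP to M06-2X/6-311+G(d,p)//B3LYP-D3(BJ)/def2-SVP moves the barrier, counted from the complex of the two partners, by 0.7 kcal/mol: the two values count as about the same.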